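Student: How close can somebody come to the transition state of this rearrangement from the drawn structures alone, and how high does the barrier come out?

Let us begin with what the forecaster had on the desk. It had two drawings. One was the reactant `C=C(C)CC(C)(C)C(=O)O`. The other was the product `CC1(C)CC1(C)CC(=O)O`. It also had the whole change with labels on the atoms, `C[C:8](C[C:7](C)(C)[C:1](=O)O)=[CH2:9]>>C[C:8]1([CH2:9][C:1](=O)O)C[C:7]1(C)C`. It was also told which bonds change and what was being asked. It had no energy, no length and no bond order from any calculation.

The drawings themselves say a good deal. In the reactant, C7 is the quaternary carbon that carries two methyl groups and the carboxyl carbon C1. A methylene group links C7 to C8, and C8 bears a methyl group and a double bond to the terminal methylene C9. In the product, C7, C8 and that linking methylene group make a ring of three carbons, and the carboxyl group now hangs on C9. So the bond C7-C8 forms, the bond C1-C9 forms, and the bond C7-C1 breaks. The bond C8-C9 drops to a single bond. The reacting atoms C1, C7, C8 and C9 make up a ring of four atoms at the transition state.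

Now the reasoning. The forecaster pictured a shift of the carboxyl carbon across the unit C7, C8, C9, coupled with closure of the small ring. It reasoned that C7 would have to keep a partial bond to the departing C1 and a partial bond to the incoming C8 in one and the same arrangement. It argued that the carboxyl carbon has no lone pair or pi system that could bridge the two ends cheaply, a partly mistaken premise, since that carbon does have a pi system in its double bond to oxygen. To the forecaster, the transition state should therefore be weakly bound, with C7-C1 and C7-C8 both stretched. On that reasoning the forecaster expected a barrier above those of ordinary pericyclic steps, of the kind that homolytic cleavage of a bond would cost. For the geometry it expected C7-C1 to be stretched further than C7-C8, since it thought ring closure onto the substituted alkene carbon would trail the loss of the migrating group. With all three bonds thought to be incomplete, the forecaster concluded that the transition state should be central.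

Then the calculation, and the geometry comes before the energy. The bond that closes the small ring is the natural place to start: the optimised saddle point has C7-C8 at 2.10 Å at the transition state. The forecast of 2.10 Å for C7-C8 came out exactly right, which counts as a hit. Next comes the bond that lets the carboxyl carbon go. It starts with C7-C1 at 1.53 Å at the reactant end of the path, and the saddle point shows C7-C1 at 1.93 Å at the transition state. On this length, the forecast of 2.25 Å for C7-C1 came out 0.32 Å too long. The third bond, on which no length was ventured, is the one from the carboxyl carbon to the methylene end, and C1-C9 at the transition state, 1.60 Å, is shorter than C7-C1, 1.93 Å.

How far has each bond come in terms of bonding? A word on the measures: the bond orders are of Wiberg's kind, in the IAO basis and the charges are IAO charges, at B3LYP-D3(BJ)/def2-SVP. By that measure, C1-C9 has covered 82% of the way to its product bond order at the transition state, while C7-C1 has covered 41% of the way to its product bond order. For the ring closure, C7-C8 has covered 24% of the way to its product bond order. The former double bond is found with a C8-C9 bond order of 1.09. On average the three forming and breaking bonds stand at 49% of their change in bond order. As to where the saddle point lies on the path, the blind forecast that the transition state would be central holds: the saddle point is central.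

That leaves your second question, the height. For the convention, energies are given in electronic energy at ωB97M-V/def2-TZVP//B3LYP-D3(BJ)/def2-SVP in the gas phase, unless something else is named, and a barrier is counted from the minimum at the reactant end of the path. The two ends of the path are separated by a 4.9 kcal/mol reaction energy in electronic energy between the minima at the two ends of the path at ωB97M-V/def2-TZVP//B3LYP-D3(BJ)/def2-SVP in the gas phase. The climb to the saddle point comes out as an 83.3 kcal/mol barrier in electronic energy above the minimum at the reactant end of the path at ωB97M-V/def2-TZVP//B3LYP-D3(BJ)/def2-SVP in the gas phase. Set against that number, the blind forecast of 62.0 kcal/mol for the barrier in electronic energy above the minimum at the reactant end of the path at ωB97M-V/def2-TZVP//B3LYP-D3(BJ)/def2-SVP in the gas phase came out 21.3 kcal/mol too low.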